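`Clc1ccccc1/[CH:4]=[CH:9]/[CH2:1][SiH3:8]>>Clc1ccccc1[C@@H:4]([SiH3:8])[CH:9]=[CH2:1]`

`FC(F)(F)c1ccc(/[CH:4]=[CH:9]/[CH2:1][SiH3:8])cc1>>FC(F)(F)c1ccc([C@@H:4]([CH:9]=[CH2:1])[SiH3:8])cc1`

The two reactions drawn here belong to one class: read from left to right, each is a 1,3-silyl shift of an allylsilane.

The single change between the two structures is the aryl group on C4: the 2-chlorophenyl member has a chlorine atom ortho to the ring carbon bonded to C4, and the 4-(trifluoromethyl)phenyl member has a trifluoromethyl group para to that ring carbon. The rest of each reactant is the same chain. Si8 carries three hydrogens and is bonded to the methylene carbon C1, C1 is bonded to C9, and C9 is double-bonded to C4, which bears the aryl ring and one hydrogen. In both reactions the Si8-C4 bond forms and the Si8-C1 bond breaks. In the same step, as drawn, the C1-C9 bond rises to a double bond and the C9-C4 bond drops to a single bond. The aryl ring is bonded directly to C4, an atom that gains a bond; the chlorine atom and the trifluoromethyl group stand on that ring, further off from the reacting atoms. Each product has C4 bonded to the aryl ring, Si8, C9 and one hydrogen, and C9 double-bonded to the terminal methylene carbon C1. C4 is a stereocentre in each product as drawn.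

Each structure is optimised at B3LYP-D3(BJ)/def2-SVP, and the harmonic frequencies are computed on it at the same level; a barrier means, for both members, the height above the reactant at its lowest located minimum; the barriers are given at B3LYP-D3(BJ)/def2-SVP, in the gas phase, all of them; a gap is called only where it is larger than 1.0 kcal/mol; 298.15 K and 1 atm, ideal gas, are the conditions of the free energies.

In electronic energy, the 2-chlorophenyl member has a barrier of 47.4 kcal/mol and the 4-(trifluoromethyl)phenyl member one of 47.5 kcal/mol: 0.1 kcal/mol apart, and so too close to call.

The 2-chlorophenyl member's barrier stands at 46.9 kcal/mol and the 4-(trifluoromethyl)phenyl member's at 48.1 kcal/mol in free energy; the gap is 1.2 kcal/mol, and the lower barrier is the 2-chlorophenyl member's.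

From electronic energy to free energy the 2-chlorophenyl member's barrier moves by -0.5 kcal/mol and the 4-(trifluoromethyl)phenyl member's by +0.6 kcal/mol; the 4-(trifluoromethyl)phenyl member's barrier less the 2-chlorophenyl member's makes a gap of +0.1 kcal/mol before the change and of +1.2 kcal/mol after, a move of 1.1 kcal/mol.

Across 245 counted pairs of 186 reactions in this class, the median size of a barrier's move is 0.4 kcal/mol, that of a gap's move 0.3 kcal/mol; 0.6 kcal/mol or less is the move of eight gaps in ten; the order that is called in electronic energy, in 158 pairs, stands in free energy in 145, is turned round in none and is too close to call in 13; this pair is among those counted.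

With a further pair of the class in view, the gap in electronic energy carries over to free energy as it is, within 0.6 kcal/mol in eight cases of ten; a single barrier moves further, though by less than twice as much: 0.4 kcal/mol in the median against 0.3 kcal/mol; what is counted is what the change of the kind of energy does to a pair's gap, not the error of the harmonic treatment.

For this pair the gap's move is 1.1 kcal/mol: beyond the 0.6 kcal/mol that covers eight cases of ten; and an order that cannot be called in electronic energy is called in free energy: the lower barrier is the 2-chlorophenyl member's.

How often such an estimate holds was counted on some computed cases of the class; for further cases it may hold less often.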